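Bonds first, then everything else. Here is the step, a ruthenium benzylidene holding an alkene going over to a ruthenacyclobutane: `[Ru:6]<-1(=[CH:5]c2ccc(cc2)F)(<-[CH2:3]=[CH:1]1COc1ccc(NC(C2CC2)=O)cc1)([Cl:2])(<-[C]1N(C=CN1c1c(cc(cc1C)C)C)c1c(C)cc(cc1C)C)[Cl:4]>>[Ru:6]1([C@H:5]([CH2:3][C@@H:1]1COc1ccc(cc1)NC(C1CC1)=O)c1ccc(cc1)F)([Cl:4])(<-[C]1N(c2c(C)cc(cc2C)C)C=CN1c1c(C)cc(C)cc1C)[Cl:2]`. As drawn, C5-C3 forms; the side-on hold of the alkene gives way to a bond from C1 to Ru6. The step is a cycloaddition of a bound alkene to a ruthenium-carbon double bond. Reading the end drawing, the new ring runs through Ru6, C5, C3 and C1, with the metal at one corner.

Arrows in the drawing mark atoms through which ligands lend electrons to the metal, and arrows from neighbouring carbons stand together for one side-on hold. At the start Ru6 bears a dimesityl imidazolylidene carbene and two chloride ligands. The carbene carbon C5 carries a para-fluorophenyl group and a hydrogen. The alkene is terminal: C3 is its methylene end, and C1 carries an aryloxymethyl arm whose aryl ring bears a cyclopropanecarbonyl amide. The end drawing keeps the imidazolylidene and both chlorides on Ru6, and it marks C5 and C1 as stereocentres. Those outer groups take no part in the change of bonds.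

The origin of both geometries and energies is a neural network potential, OrbMol v2; OrbMol v2 approximates ωB97M-V/def2-TZVPD, and a small network taught at that level on similar steps corrected energies and geometries alike. All three points were calculated as singlets.

Now for what the drawing leaves open. Does C3 keep any contact with the metal once the ring exists? Though it is not drawn, at the end C3 is in contact with Ru6. At the saddle point Ru6-C3 is 2.27 Å, in the second minimum 2.20 Å. How far along is the new bond at the saddle point, and how far along is the new bond to the metal? C5-C3 is 2.11 Å at the saddle and 1.59 Å in the second minimum. Ru6-C1 is 2.11 Å at the saddle point and 1.94 Å in the second minimum. What becomes of the old alkene bond and the Ru6-C5 link? C1-C3 is 1.36 Å in the first minimum, 1.41 Å at the saddle and 1.58 Å in the second minimum. In the first minimum Ru6-C5 is 1.84 Å, at the transition state 1.86 Å, in the second minimum 1.96 Å. Does the line through the chlorides move as the ring forms? The angle Cl4-Ru6-Cl2 passes from 170° in the first minimum to 173° in the transition structure and to 176° in the second minimum.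

Last, the energies: how tall is the climb, and where does the step end? Gas-phase electronic energy is meant, counted from the first minimum. The forward step needs a climb of 1.7 kcal/mol to the saddle point. The path was followed from a single starting conformer. The second minimum sits 4.1 kcal/mol below the first. The profile also holds an activation barrier of 5.8 kcal/mol for the way back. In one direction, forward or back, the barrier lies near the method's error. The electronic energies hold no zero-point energy. The remaining steps of the cycle were not computed.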